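Which bonds change when two molecules of this trifluoromethyl ketene meet, and how high is the barrier?

Start with the groups as drawn. Both reactants are the same molecule, `O=C=CC(F)(F)F`, and each carries a trifluoromethyl group on its end carbon, which also bears one hydrogen. The reaction, with its reacting atoms labelled, is `O=[C:8]=[CH:1]C(F)(F)F.FC(F)(F)C=[C:3]=[O:7]>>O=[C:8]1[C@@H:1](C(F)(F)F)/[C:3](=C/C(F)(F)F)[O:7]1`. As drawn, from left to right, this step is a [2+2] cycloaddition of two ketenes to a 4-alkylidene beta-lactone (the diketene type).

The labels give each molecule its own part. In `O=[C:8]=[CH:1]C(F)(F)F`, C1 is the end carbon, with its hydrogen and its trifluoromethyl group, and C8 is the central carbon, double-bonded to C1 and to an unlabelled oxygen. In `FC(F)(F)C=[C:3]=[O:7]`, C3 is the central carbon, double-bonded to O7 and to an unlabelled end carbon. That unlabelled carbon holds the hydrogen and the trifluoromethyl group of this molecule, and O7 is bonded to C3 alone.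

Now read the changes. Two bonds form. The new bond C1-C3 joins the end carbon of one molecule to the central carbon of the other. The new bond C8-O7 joins C8, the central carbon of one molecule, to the oxygen of the other. C1-C8 drops to a single bond, and C3-O7 drops to a single bond. Two double bonds stay as drawn: the one from C8 to the unlabelled oxygen and the one from C3 to the unlabelled carbon.

The product, `O=[C:8]1[O:7]/[C:3](=C\C(F)(F)F)[C@@H:1]1C(F)(F)F`, holds a new four-membered ring of C1, C3, O7 and C8, with O7 as its ring oxygen. C1 now bears four single bonds: to its hydrogen, its trifluoromethyl group, C8 and C3.

Both barriers count from the separated molecules, at B3LYP-D3(BJ)/def2-SVP in the gas phase, with geometries and harmonic frequencies of that level; in this class two molecules meet at the saddle point. Zero-point energy is what a molecule's vibrations keep at absolute zero; a barrier takes in its change from starting point to saddle point. A correction of +1.1 kcal/mol leads from 22.6 kcal/mol in electronic energy to 23.7 kcal/mol with zero-point energy. In the 272 reactions counted for this class the median correction is +1.3 kcal/mol, four in five from +0.8 kcal/mol to +1.9 kcal/mol. What to try on a further reaction of the class: add 1.3 kcal/mol, allow a margin of 0.6 kcal/mol; at least four cases in five stayed inside that. For this reaction the sum is 23.9 kcal/mol, the computed barrier 23.7 kcal/mol: a gap of 0.2 kcal/mol, inside the margin.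

How often such an estimate holds was counted on some computed cases of the class; for further cases it may hold less often.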